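`Cl[C:6]#[N+:4][N-:8]c1ccccc1.c1ccc([C:2]#[CH:7])nc1`

Find C6-C2 and N8-C7 on the right-hand side of this drawing, and ask whether either stands on the left: `Cl[C:6]#[N+:4][N-:8]c1ccccc1.c1ccc([C:2]#[CH:7])nc1>>Cl[c:6]1[n:4][n:8](-c2ccccc2)[cH:7][c:2]1-c1ccccn1`. The step drawn here, read from left to right, is a 1,3-dipolar cycloaddition of a nitrile imine to an alkyne.

What is the molecule with the chlorine? It is the nitrile imine, built around an open chain of C6, N4 and N8. C6 carries the chlorine and is drawn triple-bonded to N4, which has a formal plus charge; N4 is singly bonded to N8, which has a formal minus charge and carries a phenyl ring. And its partner? That is a terminal alkyne, with C2 and C7 joined by a triple bond. C7 carries a hydrogen, and C2 carries a pyridine ring, attached through the ring carbon next to the ring nitrogen. What stands on the right? One molecule, a pyrazole with no formal charge, whose five-membered ring runs C6, N4, N8, C7, C2 and back to C6. Which end of the alkyne meets which end of the nitrile imine? Two bonds form, and you can name the ends of each: C6-C2 joins the chlorine-bearing carbon to the pyridine-bearing carbon, and N8-C7 joins the phenyl-bearing nitrogen to the hydrogen-bearing carbon. Which bonds break? As drawn, no pair of atoms comes apart. What you lose is the two triple bonds: C6-N4 and C2-C7, triple on the left, are ring bonds on the right.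

The two levels differ in how the energy is computed, not in the structures: the geometries are those of B3LYP-D3(BJ)/def2-SVP; by reaction energy is meant the difference between the separate, relaxed molecules of the two sides; the energies are electronic, in the gas phase. For this step the calculation gives a reaction energy of -115.8 kcal/mol at M06-2X/def2-TZVP and of -119.8 kcal/mol at ωB97M-V/def2-TZVP: the reaction energy shifts by -4.0 kcal/mol. Over 384 counted steps of this class, the shift has a median of -4.0 kcal/mol, eight of ten from -5.1 kcal/mol to -3.1 kcal/mol; among those counted, this step lies inside that span. For a further step in this class, take 4.0 kcal/mol off the value at M06-2X/def2-TZVP, and the result estimates that step's reaction energy at ωB97M-V/def2-TZVP, allowing 1.1 kcal/mol (how far that span reaches from its median); the margin is on the shift between the two levels alone, not on how accurate either level is. Worked on this step, -115.8 kcal/mol less 4.0 kcal/mol makes -119.8 kcal/mol: the value at ωB97M-V/def2-TZVP, to the tenth.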